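`CC[C@@]1(C(=O)OC)C[C@:7]2(C)[N:3]=[CH:1][C@H:8]1[N:9]=[N:4]2`

How high is the barrier for losing dinitrogen from this bicycle, and from where is it counted?

Start with what sits on the reacting atoms. C7 carries a methyl group and is bonded to N3, N4 and a methylene carbon. C8 carries one hydrogen and is bonded to C1, N9 and the quaternary carbon that holds the ethyl group and the ester group. So C7 and C8 are bridgeheads joined by three two-atom bridges: the azo bridge of N4 and N9, the imine bridge of N3 and C1, and the saturated bridge of the methylene carbon and the quaternary carbon.

The step as drawn runs `CC[C@@]1(C(=O)OC)C[C@:7]2(C)[N:3]=[CH:1][C@H:8]1[N:9]=[N:4]2>>CC[C@@]1(C(=O)OC)C[C:7](C)=[N:3][CH:1]=[CH:8]1.[N:9]#[N:4]`. Two bonds break, C7-N4 and N9-C8. C7-N3 rises to a double bond, C8-C1 rises to a double bond, and C1-N3 drops to a single bond. The product is a six-membered ring that keeps the methyl, ethyl and ester groups.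

As drawn, from left to right, this step is a retro-Diels-Alder loss of dinitrogen from the bicyclic adduct of an azine and an alkene.

The forecaster reasoned that the imine bridge would supply the pi system for losing dinitrogen in one concerted step. The forecaster thought that this bridge would lower the barrier, since developing conjugation should stabilise the transition state. The dinitrogen taking shape should help in the same way. The forecaster judged that the methyl group and the quaternary carbon would have only a mild effect. The forecaster expected the reaction to run downhill in electronic energy. It reasoned that opening the bicycle and forming the nitrogen triple bond and the conjugated ring would all push the same way.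

Now to the energies. What follows is electronic energy at ωB97M-V/def2-TZVP on geometries from B3LYP-D3(BJ)/def2-SVP in the gas phase wherever nothing else is named, with each barrier counted from the reactant at its lowest located minimum.

The calculation finds an 11.5 kcal/mol barrier in electronic energy above the reactant at its lowest located minimum at ωB97M-V/def2-TZVP//B3LYP-D3(BJ)/def2-SVP in the gas phase.

The blind forecast of 19.0 kcal/mol for the barrier in electronic energy above the reactant at its lowest located minimum at ωB97M-V/def2-TZVP//B3LYP-D3(BJ)/def2-SVP in the gas phase was 7.5 kcal/mol too high.

The minimum at the reactant end of the path is a starting point of its own, and from it the count is a 10.9 kcal/mol barrier in electronic energy above the minimum at the reactant end of the path at ωB97M-V/def2-TZVP//B3LYP-D3(BJ)/def2-SVP in the gas phase.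

Next, keep the geometries and change the method: the barrier in electronic energy above the reactant at its lowest located minimum in the gas phase, always with the saddle point and the minima on both sides as optimised at B3LYP-D3(BJ)/def2-SVP, comes to 7.6 kcal/mol at B3LYP-D3(BJ)/def2-SVP, 10.3 kcal/mol at M06-2X/6-311+G(d,p), 11.0 kcal/mol at PBE0-D3(BJ)/def2-SVP, 10.2 kcal/mol at PBE0-D3(BJ)/def2-TZVP and 11.5 kcal/mol at ωB97M-V/def2-TZVP.

Each of these can be set beside the level that made the geometries. Going from B3LYP-D3(BJ)/def2-SVP to M06-2X/6-311+G(d,p)//B3LYP-D3(BJ)/def2-SVP, in electronic energy in the gas phase, raises the barrier, counted from the reactant at its lowest located minimum, by 2.7 kcal/mol. Likewise, going from B3LYP-D3(BJ)/def2-SVP to PBE0-D3(BJ)/def2-SVP//B3LYP-D3(BJ)/def2-SVP, in electronic energy in the gas phase, raises the barrier, counted from the reactant at its lowest located minimum, by 3.4 kcal/mol. And going from B3LYP-D3(BJ)/def2-SVP to PBE0-D3(BJ)/def2-TZVP//B3LYP-D3(BJ)/def2-SVP, in electronic energy in the gas phase, raises the barrier, counted from the reactant at its lowest located minimum, by 2.6 kcal/mol.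

The medium comes last. Going from the gas phase to a conductor-like polarizable continuum model of acetonitrile at B3LYP-D3(BJ)/def2-SVP, in electronic energy, raises the barrier, counted from the reactant at its lowest located minimum, by 1.5 kcal/mol, and going from the gas phase to the SMD (solvation model based on density) continuum model of acetonitrile at B3LYP-D3(BJ)/def2-SVP, in electronic energy, raises the barrier, counted from the reactant at its lowest located minimum, by 1.9 kcal/mol. Going from the gas phase to a conductor-like polarizable continuum model of toluene at B3LYP-D3(BJ)/def2-SVP, in electronic energy, moves the barrier, counted from the reactant at its lowest located minimum, by 0.9 kcal/mol, which counts as about the same, and going from the gas phase to the SMD (solvation model based on density) continuum model of toluene at B3LYP-D3(BJ)/def2-SVP, in electronic energy, moves the barrier, counted from the reactant at its lowest located minimum, by 0.8 kcal/mol, which counts as about the same.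

Now, where the step leads. The path ends with a reaction energy in electronic energy between the minima at the two ends of the path at ωB97M-V/def2-TZVP//B3LYP-D3(BJ)/def2-SVP in the gas phase that comes to -37.5 kcal/mol. The same path also has a reaction energy in electronic energy between the minima at the two ends of the path at B3LYP-D3(BJ)/def2-SVP in the gas phase that comes to -35.2 kcal/mol. The separated products give a reaction energy in electronic energy between the separate, relaxed molecules of the two sides at ωB97M-V/def2-TZVP//B3LYP-D3(BJ)/def2-SVP in the gas phase that comes to -35.3 kcal/mol.

The blind forecast of -50.0 kcal/mol for the reaction energy in electronic energy between the separate, relaxed molecules of the two sides at ωB97M-V/def2-TZVP//B3LYP-D3(BJ)/def2-SVP in the gas phase was 14.7 kcal/mol too low.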